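`C=C([CH:1]=[C:4]=[CH2:6])[N:7](C)O`

The bonds to make and to undo are N7-C4 and C4-C1 in `C=C([CH:1]=[C:4]=[CH2:6])[N:7](C)O>>C=C1[CH-:1][C:4](=[CH2:6])[N+:7]1(C)O`. In this step a carbon-nitrogen bond forms and a carbon-carbon double bond becomes a single bond; the steps of its class, steps that start from one molecule, taken from a public data set and computed anew, all share this pattern of bonds between the same elements. The class takes in which changing bonds share an atom and leaves out all else in a structure; in size the members go up to 10 non-hydrogen atoms. The reactant is an open chain. Three of its carbons, C1, C4 and C6, make up an allene: C1 carries one hydrogen, C4 carries no hydrogen and has a double bond to each of its two neighbours, and C6 is the methylene end. C1 is joined to an unlabelled carbon that carries a methylene group of its own, and that same carbon is joined to N7. N7 is a neutral nitrogen with three single bonds: one to the unlabelled carbon, one to a methyl group and one to a hydroxy group. It also has a lone pair as drawn. The new bond N7-C4 ties the nitrogen to the central allene carbon, and C4-C1 drops to a single bond. This closes a four-membered ring made of N7, C4, C1 and the unlabelled carbon. N7 now bears a formal positive charge, C1 has its one hydrogen and a formal negative charge, and C4 bears the methylene end C6 outside the ring. The drawing of the product has no net charge. Electronic energies in the gas phase, barriers from the minimum at the reactant end of the path; both levels on geometries from B3LYP-D3(BJ)/def2-SVP. From M06-2X/def2-TZVP to ωB97M-V/def2-TZVP this step's barrier goes from 35.9 kcal/mol to 34.8 kcal/mol: by -1.1 kcal/mol. For that change the class's median is -1.2 kcal/mol over 96 steps computed alike; eight of ten lie between -2.0 kcal/mol and 0.0 kcal/mol; this step lies inside that span. Take the barrier at M06-2X/def2-TZVP of a next step computed alike and add the median of its class; the barrier at ωB97M-V/def2-TZVP should lie within 1.2 kcal/mol of that: it held in eight of ten or more of these steps. Taken as it is, this step's barrier at M06-2X/def2-TZVP misses the one at ωB97M-V/def2-TZVP by 1.1 kcal/mol; adding the median gives 34.7 kcal/mol and leaves 0.1 kcal/mol: within the allowance. The 96 steps counted include this step.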